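`C[O:4][C:8](C)(C)[CH:7](N)[C:5](=O)O`

Four bonds have to be accounted for. C8-C5 forms and C7-O4 forms; C7-C5 breaks and C8-O4 breaks. The whole change reads `C[O:4][C:8](C)(C)[CH:7](N)[C:5](=O)O>>C[O:4][CH:7](N)[C:8](C)(C)[C:5](=O)O`. In the reactant `C[O:4][C:8](C)(C)[CH:7](N)[C:5](=O)O`, the methoxy oxygen O4 is bonded to C8, which also bears two methyl groups, and the carboxyl carbon C5 is bonded to C7, which bears the amino group and one hydrogen. C7 and C8 are neighbours on both sides. In the product `C[O:4][CH:7](N)[C:8](C)(C)[C:5](=O)O`, the methoxy group and the carboxyl group have exchanged places across that pair of carbons. The four reacting atoms O4, C8, C5 and C7 make up a ring of four atoms at the saddle point.

What has to be known before anything is said about cost? The distances, to begin with. How far from the two carbons do the two exchanging groups sit at the saddle point? The calculation gives lengths of 2.29 Å for C8-C5 and 2.19 Å for C7-O4 and 2.32 Å for C7-C5 and 2.05 Å for C8-O4 at the transition state.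

A distance alone does not tell how much bonding is left or made, and carbon-carbon and carbon-oxygen contacts are not read on one scale. A second measure is needed: by bond order is meant the Wiberg bond order in the IAO basis, by charge the IAO charge, at B3LYP-D3(BJ)/def2-SVP on the data set's geometries. How far has each breaking bond come? On the carboxyl side C7-C5 has made 81% of its change in bond order at the transition state, and on the methoxy side C8-O4 has made 70% of its change in bond order. And the two forming bonds? Here C8-C5 has made 27% of its change in bond order, and C7-O4 has made 17% of its change in bond order. Set one against the other at each carbon: at the transition state, C7-O4 is less advanced than C7-C5, and C8-O4 is further along than C8-C5 at the transition state.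

What do the two groups hold on to, then? The calculation gives a C7-C5 bond order of 0.18 at the transition state and a C7-O4 bond order of 0.17 around C7. Where does the charge sit in this arrangement? The oxygen carries -0.60 e on O4, and the carboxyl carbon shows 0.29 e on C5.

Which side does the saddle point look like? Averaged over the ring, the four forming and breaking bonds have made 48% of their change in bond order on average, and this is a central transition state.

Only now does the question of energy make sense, and it needs its conventions stated: what follows is electronic energy at B3LYP-D3/TZVP in the gas phase wherever nothing else is named, with each barrier counted from the reactant as the data set optimised it on its own. The saddle point and the energies, at B3LYP-D3/TZVP, come from the RGD1 data set, which assigned the saddle point to this reaction with a trained classifier and reports no path followed from it at a DFT level; ours, on the data set's geometries, are the bond orders and charges, at B3LYP-D3(BJ)/def2-SVP. How high is the climb? The calculation gives a 79.7 kcal/mol barrier in electronic energy at B3LYP-D3/TZVP in the gas phase (above the reactant as the data set optimised it on its own). How do the two isomers compare? The calculation gives a reaction energy of -4.2 kcal/mol in electronic energy at B3LYP-D3/TZVP in the gas phase (between the molecules of the two sides, each as the data set optimised it on its own). And the way back? For the back reaction the calculation gives an 83.9 kcal/mol reverse barrier in electronic energy at B3LYP-D3/TZVP in the gas phase (above the product as the data set optimised it on its own).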